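On the left of `C[C-:1](C)[NH+:9]=[CH2:8].[CH4:7]>>C[CH:1](C)[NH:9][CH2:8][CH3:7]`, C1 carries two methyl groups, N9 carries one hydrogen, and C8 is a methylene end with two hydrogens; C7 is the carbon of methane, and H7 is one of its four hydrogens.

A class here gathers steps in which the same bonds change; in this step a carbon-carbon bond forms, a carbon-hydrogen bond forms, a carbon-hydrogen bond breaks and a carbon-nitrogen double bond becomes a single bond; its fellow members are steps that start from two molecules, from a public data set, recomputed here. For the class it counts which bonds change and which of them share an atom, nothing else in the molecules; no member has more than 9 non-hydrogen atoms.

What is the first molecule? Its reacting part is an open chain of three heavy atoms: C1, N9 and C8. C1 bears a formal negative charge and is joined to N9 by a single bond. N9 bears a formal positive charge and is joined to C8 by a double bond. The molecule as a whole is neutral.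

What is the second molecule? It is methane, uncharged, with four equal single bonds to hydrogen as drawn.

Which bonds change? C7-H7 breaks. The new bond C1-H7 forms at one end of the chain, and the new bond C8-C7 forms at the other. C8-N9 drops to a single bond.

Which atoms take part in the ring at the saddle point? The reacting atoms C1, N9, C8, C7 and H7 form a ring of five atoms there.

What is new in the product? `[CH3:7][CH2:8][NH:9][CH:1](C)C` is a neutral secondary amine. N9 now bears an ethyl group, made up of C8 and C7, and the former H7 sits on C1, the carbon of an isopropyl group. The formal charges on C1 and N9 are gone.

The two barriers told here count from the separated molecules; in this class two molecules meet at the saddle point; all at B3LYP-D3(BJ)/def2-SVP, geometries and harmonic frequencies too, as ideal gases at 298.15 K and 1 atm each. From electronic to Gibbs free energy a barrier adds three changes: zero-point energy, thermal enthalpy, and entropy times minus the temperature. +9.5 kcal/mol: that is the correction of this step, whose barrier is 37.1 kcal/mol in electronic energy and 46.6 kcal/mol in free energy. The entropy term alone comes to +10.7 kcal/mol: at the saddle point two molecules move as one unit, and free motion has turned into vibration.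

47 steps of the class are counted: their median correction is +9.7 kcal/mol, and four of five run from +8.0 kcal/mol to +11.7 kcal/mol; this step's correction lies inside that range. The rule to carry over: electronic barrier plus 9.7 kcal/mol gives the barrier in free energy, within 2.0 kcal/mol for at least four in five counted steps. Tried on this step: 37.1 kcal/mol and 9.7 kcal/mol add up to 46.8 kcal/mol; the calculation gives 46.6 kcal/mol: 0.2 kcal/mol off, inside the margin.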